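`CO[C:3]1=[CH:9][C:1](=O)[C@H:7]1OC(C)(C)C`

Bonds to track: C1-C7, C1-C9, C3-C7 and C9-C3, all in `CO[C:3]1=[CH:9][C:1](=O)[C@H:7]1OC(C)(C)C>>CO/[C:3]([CH:9]=[C:1]=O)=[CH:7]\OC(C)(C)C`.

Note to self: read the reactant slowly. It is a four-membered ring with a ketone in it, a cyclobutenone, with a methoxy group on one alkene carbon and a tert-butoxy group on the saturated carbon.

Now the labels. C1 is the carbonyl carbon, and its ring neighbours are C9 and C7. C9 is the alkene carbon that carries a hydrogen, double-bonded to C3. C3 holds the methoxy group and closes the ring through its single bond to C7. C7 carries the tert-butoxy group and one hydrogen, and it is the one stereocentre in the drawing.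

What has to happen: C1-C7 breaks. That is the one bond lost, and no two atoms that were apart get joined, so the product is an isomer of the reactant and the ring is gone. Three bonds change order. C1-C9 rises to a double bond, which leaves C1 double-bonded to both oxygen and C9: the ketene end of a vinylketene. C3-C7 rises to a double bond, and C9-C3 drops to a single bond.

Bookkeeping check, carbon by carbon: C7 trades its bond to C1 for a second bond to C3, C3 trades its second bond to C9 for that one, C9 trades it for a second bond to C1, and C1 has swapped C7 for C9. Every carbon still has four bonds.

C7 is an alkene carbon in the product, so the stereocentre is gone. The product is drawn with a defined geometry: the methoxy and tert-butoxy groups stand cis across C3-C7.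

One reactant, one product, one saddle point between them: how high is it?

Each number in a solvent rests on single points at the gas-phase geometries, in electronic energy at B3LYP-D3(BJ)/def2-SVP, and is set against the gas phase; the barrier is counted from the minimum at the reactant end of the path; up to 0.5 kcal/mol counts as about the same. The calculation finds a barrier of 20.9 kcal/mol in the gas phase. With the conductor-like model, acetonitrile raises the barrier by 1.6 kcal/mol; toluene raises it by 0.8 kcal/mol. With SMD, acetonitrile raises the barrier by 1.7 kcal/mol; toluene raises it by 1.0 kcal/mol. The conductor-like model and SMD lie within 0.5 kcal/mol of each other in the barrier, for each solvent. By charge is meant the IAO charge. The labelled atoms are C1, the carbonyl carbon, C3, the methoxy-bearing carbon, C7, the tert-butoxy-bearing carbon, and C9, the alkene carbon between C1 and C3; at them C1-C7 breaks, C1-C9 and C3-C7 rise to double bonds, and C9-C3 drops to a single bond. Signs aside, the labelled atoms bear 0.14 e more charge at the transition state than at the reactant end of the path. Take 100 steps computed alike whose labelled atoms bear over 0.10 e more charge, signs aside, at the transition state: acetonitrile in the conductor-like model lowers the barrier in 64 of them, leaves it about the same in 20 and raises it in 16; this step is among the 16 with the higher barrier; in SMD acetonitrile raises this step's barrier.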